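The forecaster thought first of a formyl group changing hands inside one molecule while that molecule falls apart. The structure to be read is `C=[C:6]([O:3][CH:5]=O)[O:7]N`. C6 carries a terminal methylene group and two oxygens. O3 holds the formyl carbon C5, and O7 holds the amino group. The products are `C=[C:6]=[O:3]` and `N[O:7][CH:5]=O`. C5-O7 forms, C5-O3 breaks and C6-O7 breaks. C6-O3 rises to a double bond. The four atoms C5, O3, C6 and O7 make up the ring of the transition state.

What did the forecaster make of this? The forecaster reasoned that a cumulene product is rich in energy, so that the fragmentation should cost energy. From that it expected a transition state close to the products in its look, that is, a late one. The forecaster pictured C5-O3 as clearly stretched there, and it expected C6-O7 to be the more extended of the two breaking bonds. The forecaster argued that the four-membered arrangement and the making of the cumulene should put the barrier in the range of thermal four-centre rearrangements.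

What has to be known before any of this can be weighed? The geometry of the saddle point comes before the energies. At the start the calculation gives a C5-O3 distance of 1.37 Å at the reactant end of the path and a C6-O7 distance of 1.36 Å. The saddle point found by the calculation has 1.67 Å for C5-O7 and 1.99 Å for C5-O3 and 1.57 Å for C6-O7 at the transition state. As a check on which of the two breaking bonds is stretched how much, C5-O3 at the transition state, 1.99 Å, is longer than C6-O7, 1.57 Å. Is this point a true saddle? The calculation gives a single imaginary frequency of 379i cm-1, and the path has a single stage.

Lengths alone do not say how much of each bond remains, and for that a definition is needed: by bond order is meant the Wiberg bond order in the IAO basis, by charge the IAO charge. By this count, C5-O3 stands at 74% of its change in bond order at the transition state, while C6-O7 stands at 36% of its change in bond order. For the new bond, C5-O7 stands at 51% of its change in bond order. Over the set, the three forming and breaking bonds have made 53% of their change in bond order on average.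

How high is the climb, and counted from where? The convention is this: barriers are counted from the minimum at the reactant end of the path; unless something else is named they are given in electronic energy, in the gas phase, at B3LYP-D3(BJ)/def2-SVP. The calculation then gives a barrier of 41.8 kcal/mol in electronic energy above the minimum at the reactant end of the path at B3LYP-D3(BJ)/def2-SVP in the gas phase. Does one functional carry this number alone? According to the calculation, on this one geometry the barrier in electronic energy above the minimum at the reactant end of the path in the gas phase comes to 45.6 kcal/mol at M06-2X/def2-TZVP, 42.8 kcal/mol at ωB97M-V/def2-TZVP and 41.8 kcal/mol at B3LYP-D3(BJ)/def2-SVP. For the balance across the step the calculation gives a reaction energy of 3.2 kcal/mol in electronic energy between the minima at the two ends of the path at B3LYP-D3(BJ)/def2-SVP in the gas phase.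

Now the guesses, one at a time. On the height: the blind forecast of 41.0 kcal/mol for the barrier in electronic energy above the minimum at the reactant end of the path at B3LYP-D3(BJ)/def2-SVP in the gas phase came out 0.8 kcal/mol too low, which counts as a hit. On the place of the saddle point along the path: the blind forecast that the transition state would be late does not hold: the saddle point is central. On the formyl bond that breaks: the blind forecast of 1.80 Å for C5-O3 at the transition state came out 0.19 Å too short. On the bond from C6 to the departing oxygen: the forecast of 2.00 Å for C6-O7 came out 0.43 Å too long.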